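`CCC(=O)[C:8]1=[CH:4][O:5][C:3]1(C)C>>CCC(=O)[C:8]([CH:4]=[O:5])=[C:3](C)C`

`C[C:3]1(C)[O:5][CH:4]=[C:8]1c1ccccn1>>C[C:3](C)=[C:8](c1ccccn1)[CH:4]=[O:5]`

The two reactions shown share their class: either one, taken from left to right as drawn, is a four-electron ring opening of a 2H-oxete.

The single change between the two reactions is the group on C8: a propanoyl group in the propanoyl member, a 2-pyridyl group in the 2-pyridyl member. In the propanoyl member, the atom of that group bonded to C8 is the carbonyl carbon; in the 2-pyridyl member, it is the ring carbon next to the ring nitrogen. The left-hand side of each reaction holds a four-membered ring of one oxygen atom and three carbon atoms. Going round that ring, the atoms are C8, C4, O5 and C3; C8 and C4 share the double bond, and C3 carries two methyl groups. On the right-hand side of each reaction, the four-membered ring is gone, and C4 and O5 make up a formyl group on C8. In both members, the O5-C3 bond breaks, the O5-C4 bond rises to a double bond, the C8-C3 bond rises to a double bond, and the C4-C8 bond drops to a single bond. The varied group stands directly on C8 on both sides, so it sits on an atom whose bonds change.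

For both members the reaction energy is taken between the reactant and the product, each at its lowest located minimum, right-hand side less left-hand side; neither the kind of energy nor the medium changes: each number is an electronic reaction energy in the gas phase; structures are not part of the comparison: reactants and products are those optimised at B3LYP-D3(BJ)/def2-SVP for both levels; a difference of 1.0 kcal/mol or less is too close to call; above that, the lower reaction energy is the more negative or less positive one.

The propanoyl member's reaction energy at B3LYP-D3(BJ)/def2-SVP amounts to -16.0 kcal/mol, the 2-pyridyl member's to -17.0 kcal/mol, 1.0 kcal/mol from each other: no lower member is named.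

The reaction energies at B3LYP-D3(BJ)/def2-TZVP are -16.6 kcal/mol (the propanoyl member) and -18.6 kcal/mol (the 2-pyridyl member), so that the 2-pyridyl member lies 2.0 kcal/mol lower.

On paper, the 2-pyridyl member's reaction forwards and the propanoyl member's backwards add up to an exchange, whose energy is the 2-pyridyl member's reaction energy less the propanoyl member's.

As the level changes, the propanoyl member's reaction energy shifts by -0.6 kcal/mol, the 2-pyridyl member's by -1.6 kcal/mol; the difference was -1.0 kcal/mol and becomes -2.0 kcal/mol: a change of 1.0 kcal/mol.

From 264 reactions of this class 368 pairs were formed and counted: one reaction energy shifts by 0.9 kcal/mol and a pair's difference by 0.6 kcal/mol (median sizes); in eight pairs out of ten the difference changes by 1.2 kcal/mol at most; 303 pairs can be ranked at B3LYP-D3(BJ)/def2-SVP, and at B3LYP-D3(BJ)/def2-TZVP the ranking is unchanged in 286, reversed in none and lost, as too close, in 17; the pairs counted for the class include this pair.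

In the case of one more pair from this class, take the difference as it stands at B3LYP-D3(BJ)/def2-SVP and use that value at B3LYP-D3(BJ)/def2-TZVP: eight pairs out of ten stay within 1.2 kcal/mol; the lower member stays the lower in 286 of 303 pairs that can be ranked; for a single reaction energy the median shift is 0.9 kcal/mol: above a difference's 0.6 kcal/mol, yet under twice that; whether either level is right in itself, these counts do not say.

Held against that rule, this pair's difference changes by 1.0 kcal/mol, within the rule's 1.2 kcal/mol; at B3LYP-D3(BJ)/def2-SVP no lower member can be named, while at B3LYP-D3(BJ)/def2-TZVP the 2-pyridyl member lies lower.

How often such an estimate holds was counted on some computed cases of the class; for further cases it may hold less often.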